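`[H]/N=C\C=[N:5]\[H].[N:8]#[N:3]`

Four atoms make up the ring in which everything happens here: N5, H5, N3 and N8. The two starting molecules are the diimine `[H]/N=C\C=[N:5]\[H]` and dinitrogen `[N:8]#[N:3]`. In the diimine, N5 is an imine nitrogen that carries the hydrogen H5. In dinitrogen, N8 and N3 are joined by a triple bond. The product is `[H]\N=C/C=[N:5]\[N:8]=[N:3]/[H]`, and reading it against the starting materials tells which bonds are involved. N5 has handed over its hydrogen and now holds N8 in its place. The hydrogen sits on N3, the outer nitrogen of the new chain.

As a list of bond changes this is short. N8-N5 forms. N3-H5 forms. N5-H5 breaks. The bond between N8 and N3 is drawn triple in dinitrogen and double in the product. The carbon skeleton and the other imine group keep their connections as drawn.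

Several things are open. Where along the path does the transition state lie? Does the hydrogen leave N5 while it arrives at N3, or does one of these events wait for the other? How high is the barrier for adding an imine nitrogen-hydrogen bond across dinitrogen?

Two conventions are needed before any number: the bond orders are of Wiberg's kind, in the IAO basis. For the energies, the level is B3LYP-D3(BJ)/def2-SVP in the gas phase and the energies are given in electronic energy, unless something else is named; a barrier is counted from the complex of the two partners.

The place to look is the top of the path, and there the hydrogen and its two nitrogen neighbours deserve attention, along with the gap between N8 and N5. The computed path shows that at 38% of the stretch of the path in which the bonds change the electronic energy at B3LYP-D3(BJ)/def2-SVP in the gas phase is 83.8 kcal/mol above the complex of the two partners, with N3-H5 at 1.14 Å (bond order 0.64), N8-N5 at 2.03 Å (0.55), N5-H5 at 1.68 Å (0.26). This point is the saddle point itself, as the transition state comes at 38% of the stretch of the path in which the bonds change.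

The hydrogen transfer has two sides to it, the bond given up at N5 and the bond taken up at N3. On the question of their timing, the calculation finds that along the path N5-H5 and N3-H5 change together.

What remains to follow is the far end of the stretch. There the thing to check is how close N8 has come to N5, where the hydrogen now stands relative to its old partner, and what the energy is. Close to the product end, at 96% of the stretch of the path in which the bonds change the electronic energy at B3LYP-D3(BJ)/def2-SVP in the gas phase is 67.4 kcal/mol above the complex of the two partners, with N3-H5 at 1.05 Å (bond order 0.85), N8-N5 at 1.59 Å (0.91), N5-H5 at 2.07 Å (0.06).

Now the height of the climb, the number a chemist planning to use dinitrogen as a reagent asks for. At the level of the geometry, the path has a barrier in electronic energy above the complex of the two partners at B3LYP-D3(BJ)/def2-SVP in the gas phase that comes to 83.8 kcal/mol. A second energy evaluation on the same geometries yields a barrier in electronic energy above the complex of the two partners at ωB97M-V/def2-TZVP//B3LYP-D3(BJ)/def2-SVP in the gas phase that comes to 95.1 kcal/mol.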